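How high is the climb that opens this small ring, and how much of the breaking bond remains at the top of it? Let us put the step on the board: `c1ccc([C:1]2=[N:6][C@@H:7](c3ccco3)[CH2:4]2)cc1>>c1ccc([C:1](/[N:6]=[CH:7]\c2ccco2)=[CH2:4])cc1`. As drawn, from left to right, this step is a four-electron ring opening of a 1-azetine.

We read the drawing before anything else. The ring of the reactant has four atoms. C1 carries the phenyl group and is double-bonded to N6. N6 is joined to C7, which carries the furyl group and one hydrogen. C4 is a methylene carbon bonded to both C7 and C1. The drawing asks for one broken bond, C4-C7, and for no new connection between atoms. The rest is a shift of bonding along the chain of C4, C1, N6 and C7: C4-C1 rises to a double bond, C1-N6 drops to a single bond, and N6-C7 rises to a double bond. The phenyl group stands on C1 and the furyl group on C7, so each half of the new chain keeps its ring.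

That leaves us with some open questions. How stretched is the breaking bond at the saddle point? Do the bonds along the chain change while it breaks? Do C4 and C7 take on charge as they part?

Take the length to begin with: the calculation has C4-C7 measuring 1.57 Å at the reactant end of the path and C4-C7 measuring 2.17 Å at the transition state. Now we turn to the bonding itself: the charges are IAO charges and the bond orders are of Wiberg's kind, in the IAO basis, at B3LYP-D3(BJ)/def2-SVP. The saddle point has a C4-C7 bond order of 0.50 at the transition state, and C4-C7 has covered 49% of the way to its product bond order. Along the chain, we find a C4-C1 bond order of 1.28, an N6-C7 bond order of 1.30 and a C1-N6 bond order of 1.51. Where does that place the saddle point between the two ends? This is a central transition state. Is there a pause anywhere on the way? The path runs in one stage.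

Next we look at the two carbons that part. The reactant gives us a charge of -0.29 e on C4 at the reactant end of the path, beside a charge of 0.01 e on C7. At the saddle point we read a charge of -0.35 e on C4 at the transition state and a charge of 0.05 e on C7.

Now we can ask about the height of the climb. Unless something else is named, an energy here is an electronic energy at ωB97M-V/def2-TZVP on geometries from B3LYP-D3(BJ)/def2-SVP in the gas phase, and a barrier is counted from the minimum at the reactant end of the path. The calculation puts this ring opening at a barrier of 40.0 kcal/mol in electronic energy above the minimum at the reactant end of the path at ωB97M-V/def2-TZVP//B3LYP-D3(BJ)/def2-SVP in the gas phase. And where does the step end? The open chain comes with a 0.4 kcal/mol reaction energy in electronic energy between the minima at the two ends of the path at ωB97M-V/def2-TZVP//B3LYP-D3(BJ)/def2-SVP in the gas phase.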